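The ethyl member: `CC[C@@H:5]1[CH2:6][C:1](C(F)(F)F)=[N:2]1>>CC/[CH:5]=[N:2]/[C:1](C(F)(F)F)=[CH2:6]`

The methoxy member: `CO[C@H:5]1[CH2:6][C:1](C(F)(F)F)=[N:2]1>>CO/[CH:5]=[N:2]/[C:1](C(F)(F)F)=[CH2:6]`

Each of the two reactions drawn here, read from left to right, is a four-electron ring opening of a 1-azetine.

The one change between the two structures is the group on C5: an ethyl group in the ethyl member, and in the methoxy member a methoxy group, attached through its oxygen atom. Each reactant is a four-membered ring of three carbon atoms and one nitrogen atom. Around the ring, N2 is double-bonded to C1, C1 is joined to the methylene carbon C6, C6 to C5, and C5 back to N2. A trifluoromethyl group stands on C1, and C5 bears one hydrogen atom beside the varied group. In both members the bond that breaks is C5-C6, and the ring opens there; no new bond forms between atoms that were previously unconnected. C6-C1 rises to a double bond, N2-C5 rises to a double bond, and C1-N2 drops to a single bond. The varied group stands directly on a reacting atom: C5 is one end of the bond that breaks and one end of the new double bond to N2. Each product is an open chain running C6, C1, N2, C5, with a methylene end at C6, the trifluoromethyl group on C1, and the varied group and its hydrogen atom on C5.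

The energies at both levels rest on the geometries optimised at B3LYP-D3(BJ)/def2-SVP; all barriers here are electronic energies in the gas phase; no lower barrier is named where the two lie within 1.0 kcal/mol; both members' barriers are counted from the reactant at its lowest located minimum.

At B3LYP/def2-SVP, the ethyl member has a barrier of 31.4 kcal/mol and the methoxy member one of 22.0 kcal/mol, a gap of 9.4 kcal/mol with the methoxy member as the lower.

At B3LYP-D3(BJ)/def2-SVP the calculation gives 31.1 kcal/mol for the ethyl member and 21.5 kcal/mol for the methoxy member; between the two lies a gap of 9.6 kcal/mol, the methoxy member being the lower.

Going from B3LYP/def2-SVP to B3LYP-D3(BJ)/def2-SVP, the barrier of the ethyl member moves by -0.3 kcal/mol, that of the methoxy member by -0.5 kcal/mol; the methoxy member's barrier less the ethyl member's makes a gap of -9.4 kcal/mol before the change and of -9.6 kcal/mol after, a move of 0.2 kcal/mol.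

With 399 pairs of 336 reactions of this class counted, barriers move by 0.3 kcal/mol in the median, gaps by 0.2 kcal/mol, each taken without its sign; in eight of ten pairs the gap moves by 0.8 kcal/mol at most; counted over the 266 pairs whose gap is called at B3LYP/def2-SVP: the same order at B3LYP-D3(BJ)/def2-SVP in 254, the other order in none, too close to call in 12; this pair is among those counted.

For a further pair of this class, the estimate of the gap at B3LYP-D3(BJ)/def2-SVP is the gap at B3LYP/def2-SVP, to within 0.8 kcal/mol in eight cases of ten; a single barrier moves further, though by less than twice as much: 0.3 kcal/mol in the median against 0.2 kcal/mol; what is counted is what the change of level does to a pair's gap, not the error of either level.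

For this pair the gap's move is 0.2 kcal/mol: within the 0.8 kcal/mol that covers eight cases of ten; and the order stands: the lower barrier is the methoxy member's at B3LYP/def2-SVP and at B3LYP-D3(BJ)/def2-SVP.

How often such an estimate holds was counted on some computed cases of the class; for further cases it may hold less often.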